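On the left of `C[C:3](=[O:6])[O:1][CH2:4][C@@H:9](C)C=O>>C[C:3]([OH:6])=[O:1].C[C:9](C=O)=[CH2:4]`, O1 links the acetyl carbon C3 to the methylene carbon C4, and C3 also carries the carbonyl oxygen O6. Next to C4 stands C9, which bears a methyl group, an aldehyde group and the hydrogen H9.

The step drawn here, read from left to right, is an ester pyrolysis (syn elimination of an acid from a carboxylic or carbonic ester).

Read across the arrow, H9-O6 forms, H9-C9 breaks and C4-O1 breaks. C9-C4 gains double-bond character, O1-C3 rises to a double bond and C3-O6 drops to a single bond. The two products are `CC(=O)O` and `[CH2:4]=[C:9](C)C=O`. The reacting atoms form a ring of six atoms at the transition state, and the form treated here is s-cis, with the oxygen of the aldehyde group on the same side of its bond to C9 as the forming double bond C9-C4.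

From these structures the forecaster reasoned that the forming double bond should conjugate with the aldehyde group. It thought that this conjugation and the tertiary character of C9 should stabilize the transition state and lower the barrier somewhat. On the sequence, the forecaster expected C4-O1 to change ahead of H9-O6, though closely. It reasoned that O1 would carry negative charge during the departure of the ester, and that carbocation character would develop at C4. The forecaster judged that primary C4 and a more acidic H9 could advance the hydrogen transfer, but it still concluded that the carbon-oxygen bond should lead. It pictured both partial bonds as substantial at once, and it concluded that the transition state should be central. With one transition state and concerted motion, the path should run in one stage.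

Three bonds carry the account of the path: H9-O6, H9-C9 and C4-O1. By bond order is meant the Wiberg bond order in the IAO basis, by charge the IAO charge. Unless something else is named, an energy here is an electronic energy at B3LYP-D3(BJ)/def2-SVP in the gas phase, and a barrier is counted from the minimum at the reactant end of the path. For these three, at 3% of the stretch of the path in which the bonds change the electronic energy at B3LYP-D3(BJ)/def2-SVP in the gas phase is 10.2 kcal/mol above the minimum at the reactant end of the path, with H9-O6 at 1.86 Å (bond order 0.05), H9-C9 at 1.10 Å (0.83), C4-O1 at 1.45 Å (0.91).

Where does the transition state lie? The transition state lies at 62% of the stretch of the path in which the bonds change. The blind forecast that the transition state would be central holds: judged by how far the bond changes have come at the transition state, 59% on average (under 40% early, over 60% late), the transition state is central; the per cent of the stretch says where it lies on the way, which is another measure.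

How high is the climb to it? The calculation arrives at a barrier in electronic energy above the minimum at the reactant end of the path at ωB97M-V/def2-TZVP//B3LYP-D3(BJ)/def2-SVP in the gas phase that comes to 42.2 kcal/mol, and beside it stands a barrier in electronic energy above the minimum at the reactant end of the path at B3LYP-D3(BJ)/def2-SVP in the gas phase that comes to 37.5 kcal/mol. The blind forecast of 40.0 kcal/mol for the barrier in electronic energy above the minimum at the reactant end of the path at B3LYP-D3(BJ)/def2-SVP in the gas phase was 2.5 kcal/mol too high.

Do H9-C9 and H9-O6 move as a pair? Along the path H9-C9 and H9-O6 change together. Turning to the carbon-oxygen bond, the blind forecast that C4-O1 would change before H9-O6 along the path stays open: the calculation does not settle it. For the profile as a whole, the forecast that the path would run in one stage holds: the path has a single stage.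

Beyond the transition state, attention returns to the same three bonds, H9-O6, H9-C9 and C4-O1. At 97% of the stretch of the path in which the bonds change the electronic energy at B3LYP-D3(BJ)/def2-SVP in the gas phase is 22.0 kcal/mol above the minimum at the reactant end of the path, with H9-O6 at 0.98 Å (bond order 0.78), H9-C9 at 1.94 Å (0.05), C4-O1 at 2.20 Å (0.11). At 97% of that stretch the path is not yet at its end: the energy there lies 13.4 kcal/mol above the minimum at the product end of the path. For the whole step the calculation reports a reaction energy in electronic energy between the minima at the two ends of the path at B3LYP-D3(BJ)/def2-SVP in the gas phase that comes to 8.6 kcal/mol.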